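The forecaster could see the two drawn structures, the list of bonds that change, and the method to be used; it could see no energy, no length and no bond order. The reactant `CN1C[C:9]2(C)[CH:5]=[N:2][CH:8]12` is built from two four-membered rings that share the C9-C8 bond. One ring holds the methylated amine nitrogen, the other the C5-N2 double bond. C9 carries a methyl group, and C8 is bonded to both nitrogen atoms. In the product `CN1C[C:9](C)=[CH:5][N:2]=[CH:8]1` the C9-C8 bond breaks, leaving one six-membered ring. C9-C5 rises to a double bond, C5-N2 drops to a single bond, and C8-N2 rises to a double bond. The four reacting atoms form a ring of four at the transition state.

The forecaster reasoned that the symmetry-allowed conrotatory opening could not be accommodated in the forming six-membered ring. It reasoned that the opening would therefore take the formally forbidden disrotatory mode, which should keep the barrier above what the energy release alone would suggest. The forecaster argued that the methyl group on C9 and the two nitrogen atoms beside C8 would support the character developing at these two carbons, and that this should bring the barrier below that of an all-carbon parent. The forecaster thought that opening two small rings at once would move the transition state toward the reactant side, while the forbidden character should keep it from lying close to the reactant. It concluded that the saddle point would be central. For C9-C8 the forecaster expected a separation beyond an ordinary single bond but short of the open product.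

The geometry comes before the energy. The calculation starts with C9-C8 at 1.56 Å at the reactant end of the path and gives C9-C8 at 2.05 Å at the transition state. On this length, the forecast of 2.10 Å for C9-C8 is 0.05 Å longer than the calculated value and counts as a hit.

For the electronic side of the same question a convention is needed: bond orders are Wiberg bond orders in the IAO basis and charges are IAO charges, at B3LYP-D3(BJ)/def2-SVP. The calculation gives a bond order of 0.49 for C9-C8 at the transition state, and C9-C8 has covered 53% of the way to its product bond order. The other three bonds of the reacting ring show a bond order of 1.22 for C9-C5, a bond order of 1.64 for C5-N2 and a bond order of 1.17 for C8-N2. Along the path the bonds change in one stage. On the position of the saddle point, the blind forecast that the transition state would be central holds: the transition state is central.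

There remains the height of the climb. The convention for the energies is this: barriers are counted from the minimum at the reactant end of the path; unless something else is named they are given in electronic energy, in the gas phase, at M06-2X/def2-TZVP//B3LYP-D3(BJ)/def2-SVP. Across the whole step the calculation gives a -48.2 kcal/mol reaction energy in electronic energy between the minima at the two ends of the path at M06-2X/def2-TZVP//B3LYP-D3(BJ)/def2-SVP in the gas phase. For the climb it gives a barrier in electronic energy above the minimum at the reactant end of the path at M06-2X/def2-TZVP//B3LYP-D3(BJ)/def2-SVP in the gas phase that comes to 24.1 kcal/mol. On the barrier, the blind forecast of 29.0 kcal/mol for the barrier in electronic energy above the minimum at the reactant end of the path at M06-2X/def2-TZVP//B3LYP-D3(BJ)/def2-SVP in the gas phase lies 4.9 kcal/mol over the calculated value.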